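What sits at the reacting atoms in `C=CC[N+:4](=[CH2:5])[O-:2].CC(=O)O[CH:8]=[CH2:3]>>C=CC[N:4]1[CH2:5][C@@H:8](OC(C)=O)[CH2:3][O:2]1`? In the first molecule, N4 carries an allyl group and a formal positive charge. It is double-bonded to the methylene carbon C5 and single-bonded to O2, which carries a formal negative charge. In the second molecule, vinyl acetate, C8 bears one hydrogen and the acetoxy group, joined through its oxygen, while C3 is the methylene end of the double bond C8-C3.

As drawn, from left to right, this step is a 1,3-dipolar cycloaddition of a nitrone to an alkene.

Which bonds change? Two bonds form: C5-C8 and O2-C3. C5-N4 drops to a single bond, and C8-C3 drops to a single bond.

What is new in the product? A ring closes through N4, C5, C8, C3 and O2, and both formal charges are gone. C8 is now a stereocentre that bears the acetoxy group inside the ring's carbon chain.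

What shape do the reacting atoms take at the saddle point? They form a ring of five atoms, and the arrangement is exo, with acetoxy as the reference group.

The two barriers are taken from the separated molecules; one level serves throughout, B3LYP-D3(BJ)/def2-SVP in the gas phase, for geometries and harmonic frequencies too; in this class two molecules meet at the saddle point.

The energy that vibrations keep at absolute zero, the zero-point energy, differs between starting point and saddle point: that difference is added to the electronic barrier.

This step has an electronic barrier of 8.4 kcal/mol; with zero-point energy it stands at 9.9 kcal/mol: a correction of +1.5 kcal/mol.

Over 319 counted steps of the class: a median correction of +1.6 kcal/mol, +1.2 kcal/mol to +1.9 kcal/mol for four in five; this step's correction lies inside that range.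

On a further step of the class add 1.6 kcal/mol to the electronic barrier and keep a margin of 0.4 kcal/mol: that held in at least four of five counted steps.

This step's own sum, 10.0 kcal/mol, misses the computed 9.9 kcal/mol by 0.1 kcal/mol: inside the margin.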